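The chloro member: `Cl[C:1]([CH:10]=[C:3]=[O:4])=[O:9].Cl[C:5]#[CH:6]>>Cl[c:1]1[cH:10][c:3](=[O:4])[c:5](Cl)[cH:6][o:9]1`

The 4-fluorophenyl member: `Cl[C:1]([CH:10]=[C:3]=[O:4])=[O:9].Fc1ccc([C:5]#[CH:6])cc1>>Fc1ccc(-[c:5]2[c:3](=[O:4])[cH:10][c:1](Cl)[o:9][cH:6]2)cc1`

One class holds both reactions shown: taken from left to right as drawn, either one is a [4+2] cycloaddition of an alpha-oxoketene with an alkyne to a 4H-pyran-4-one.

Common to both members: the left-hand side holds the same ketene partner. In it a carbonyl carbon, C1, bears a chlorine and the oxygen O9, and is joined through C10, which carries one hydrogen, to the ketene carbon C3, which has O4 on it. The second molecule on the left is a terminal alkyne: C5 triple-bonded to C6, with a hydrogen on C6. The right-hand side of each member is one molecule, built on a six-membered ring with one oxygen in it. Going round that ring: O9, C1, C10, C3, C5, C6, and back to O9, with O4 as the carbonyl oxygen on C3. Two bonds are new on the right: O9-C6 and C3-C5. No pair of atoms bonded on the left has come apart on the right. O9-C1 drops to a single bond, C10-C3 drops to a single bond, and C1-C10 rises to a double bond. C6-C5, a triple bond on the left, is a double bond on the right.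

The one group changed is the one on C5. In the chloro member it is a chlorine atom. In the 4-fluorophenyl member it is a benzene ring joined through one ring carbon, with fluorine on the carbon opposite that attachment. On both sides of each reaction the group stands directly on C5, an atom whose bonds change; in the 4-fluorophenyl member the fluorine lies further off.

Reactants and products keep their gas-phase structures, and the solvent model is applied to these in a single-point calculation; reaction energies are ranked with their signs, the more negative being the lower, and not ranked at 1.0 kcal/mol or less apart; the reaction energies compared are electronic ones, from the single level B3LYP-D3(BJ)/def2-SVP; right-hand side less left-hand side, taken between the separate, relaxed molecules of the two sides: that is either member's reaction energy.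

In the gas phase the chloro member shows a reaction energy of -53.7 kcal/mol, the 4-fluorophenyl member one of -49.1 kcal/mol; the chloro member's reaction energy is the lower of the two, by 4.6 kcal/mol.

For the reaction energy in a conductor-like polarizable continuum model of acetonitrile the calculation returns -53.8 kcal/mol for the chloro member and -47.9 kcal/mol for the 4-fluorophenyl member; the chloro member's reaction energy is the lower of the two, by 5.9 kcal/mol.

Run the 4-fluorophenyl member's reaction forwards and the chloro member's backwards, on paper: the energy of that exchange is the 4-fluorophenyl member's reaction energy less the chloro member's.

The chloro member's reaction energy shifts by -0.1 kcal/mol between the gas phase and the conductor-like model of acetonitrile; the 4-fluorophenyl member's shifts by +1.2 kcal/mol; the difference reads +4.6 kcal/mol in the gas phase and +5.9 kcal/mol in the conductor-like model of acetonitrile and so changes by 1.3 kcal/mol.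

In this class, where 335 pairs of 231 reactions are counted, this change of medium shifts a reaction energy by 0.9 kcal/mol and the difference within a pair by 0.4 kcal/mol, median sizes; in eight pairs out of ten the difference changes by at most 1.1 kcal/mol; a lower member is named in the gas phase in 218 pairs; in the conductor-like model of acetonitrile that member stays lower in 197, gives way in 1, and the call is too close in 20; the pairs counted for the class include this pair.

If a pair is a new one of this class, the difference in the gas phase is kept as the estimate in the conductor-like model of acetonitrile, with 1.1 kcal/mol either way covering eight cases out of ten; of the 218 ranked pairs the ranking survives in 197; for a single reaction energy the median shift is 0.9 kcal/mol: at least twice a difference's 0.4 kcal/mol; agreement between the two settings is counted; the accuracy of the continuum model is a separate matter.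

Held against that rule, this pair's difference changes by 1.3 kcal/mol, outside the rule's 1.1 kcal/mol; the ranking is the same both times: the chloro member lies lower in the gas phase and in the conductor-like model of acetonitrile.

How often such an estimate holds was counted on some computed cases of the class; for further cases it may hold less often.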